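Let us start with what we can read off the board. We have `[CH2:6]=[CH:7][O:2][CH2:4]/[CH:8]=[CH:3]/c1cccc(C#N)c1`, and we walk along its chain from the ring. C3 carries the cyanophenyl ring and one hydrogen, and it is double-bonded to C8, with that double bond drawn trans. C8 is joined to the methylene carbon C4, C4 is joined to O2, and O2 is joined to C7, whose double bond ends in the methylene carbon C6. The cyano group stands meta to the chain on the ring, and C6 carries hydrogens alone.

Now we put the labels on the whole change: `N#Cc1cccc(/[CH:3]=[CH:8]/[CH2:4][O:2][CH:7]=[CH2:6])c1>>N#Cc1cccc([C@H:3]([CH2:6][CH:7]=[O:2])[CH:8]=[CH2:4])c1`. C6-C3 forms and O2-C4 breaks. C7-O2 rises to a double bond, and so does C4-C8. C6-C7 drops to a single bond, and so does C8-C3.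

So where is the fork? The bonds that change are the same on both paths, and on each path the reacting atoms form a ring of six atoms at the transition state. What separates the paths is the shape of that ring, boat on one and chair on the other. The boat path leads to `[CH2:4]=[CH:8][C@@H:3]([CH2:6][CH:7]=[O:2])c1cccc(C#N)c1`, and the chair path leads to `[CH2:4]=[CH:8][C@H:3]([CH2:6][CH:7]=[O:2])c1cccc(C#N)c1`. These two products are mirror images, and the configuration drawn at C3 is arbitrary: the reactant is achiral, so each path gives both enantiomers.

What would we expect from the structures alone? The forecaster reasoned that the boat would suffer eclipsing across the forming ring. It thought that the trans aryl group would sit comfortably in the chair and would lie close to the flagpole region in the boat. The forecaster argued that the cyano group would act identically on both paths and would leave the balance between them unchanged. The forecaster judged that the flat aryl group could turn its face aside and would somewhat lessen the penalty for the boat. The forecaster expected that the chair path would have the lower barrier, and it guessed a definite gap between the two barriers.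

Energies are given in electronic energy at ωB97M-V/def2-TZVP//B3LYP-D3(BJ)/def2-SVP in the gas phase, unless something else is named, and a barrier is counted from the reactant at its lowest located minimum. Now the two barriers: the blind forecast that the chair path would have the lower barrier holds: the barrier in electronic energy above the reactant at its lowest located minimum at ωB97M-V/def2-TZVP//B3LYP-D3(BJ)/def2-SVP in the gas phase on the chair path, 34.2 kcal/mol, is lower than that on the boat path, 38.5 kcal/mol. The blind forecast of 3.5 kcal/mol for the gap by which the chair path would lie below the other, both barriers taken in electronic energy above the reactant at its lowest located minimum at ωB97M-V/def2-TZVP//B3LYP-D3(BJ)/def2-SVP in the gas phase, came out 0.8 kcal/mol too small, which counts as a hit.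

Side by side on the board, the barrier in electronic energy above the reactant at its lowest located minimum at ωB97M-V/def2-TZVP//B3LYP-D3(BJ)/def2-SVP in the gas phase of the boat path lies 4.3 kcal/mol above that of the chair path. For the fork we drew, the chair path is favoured over the boat path, of the paths computed. On the product side, the reaction energy in electronic energy between the separate, relaxed molecules of the two sides at ωB97M-V/def2-TZVP//B3LYP-D3(BJ)/def2-SVP in the gas phase on the chair path, -14.2 kcal/mol, and that on the boat path, -14.2 kcal/mol, are about the same.

Now we go to the transition states and ask what sets them apart. Charges are IAO charges and bond orders are Wiberg bond orders in the IAO basis, at B3LYP-D3(BJ)/def2-SVP. The transition state is central in both paths. How far has the breaking bond come on each path? On the boat path, O2-C4 has made 65% of its change in bond order at the boat transition state, and at the boat transition state, C6-C3 is less advanced than O2-C4. On the chair path, O2-C4 has made 60% of its change in bond order at the chair transition state, and O2-C4 is further along than C6-C3 at the chair transition state. Across several other measures of the ring, the two paths are about the same in the share of its change in bond order that C6-C3 has made, the charge on O2, the charge on C4 and the charge on C3, all at the transition state.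

Next we look at the carbon that starts as the methylene end of the vinyl group. The optimised structures have C6 with a charge of -0.33 e at the boat transition state and C6 with a charge of -0.31 e at the chair transition state.

One final pair of barriers goes on the board: the barrier in electronic energy above the reactant at its lowest located minimum at B3LYP-D3(BJ)/def2-SVP in the gas phase on the boat path, 32.1 kcal/mol, is higher than that on the chair path, 28.9 kcal/mol.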